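The cyanomethyl member: `C/[C:1](CC#N)=[S+:6]\[O-:9].COC(=O)[CH:4]=[CH2:3]>>COC(=O)[C@H:4]1[O:9][S:6][C@:1](C)(CC#N)[CH2:3]1`. The ethyl member: `CC/[C:1](C)=[S+:6]/[O-:9].COC(=O)[CH:4]=[CH2:3]>>CC[C@@:1]1(C)[S:6][O:9][C@H:4](C(=O)OC)[CH2:3]1`.

The two reactions shown share their class: either one, taken from left to right as drawn, is a 1,3-dipolar cycloaddition of a sulfine (a thiocarbonyl oxide) to an alkene.

One group is swapped between these two: the cyanomethyl member carries a cyanomethyl group on C1 where the ethyl member carries an ethyl group. Left-hand side, in each member: the sulfine, with C1 double-bonded to S6, S6 bonded to O9, a formal plus charge on S6 and a formal minus charge on O9; beside it methyl acrylate, with the alkene C3-C4 and the ester group on C4. Right-hand side, in each member: one molecule, a five-membered ring running C1, C3, C4, O9, S6 and back to C1, with no formal charges. Two bonds are there that the left-hand side lacks: C1-C3 forms and O9-C4 forms. Gone are the two double bonds: C1-S6 drops to a single bond and C3-C4 drops to a single bond. The changed group sits directly on C1, an atom whose bonds change, on both sides: on the left on the double-bonded carbon of the sulfine, on the right on the ring carbon that holds the new bond to C3. Both groups attach through a methylene carbon; beyond it the cyanomethyl member has its cyano group and the ethyl member a methyl group.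

Both reaction energies are defined alike: the difference between the separate, relaxed molecules of the two sides, with the left-hand side subtracted; the same structures, those optimised at B3LYP-D3(BJ)/def2-SVP, are used at both levels; only the level changes; the reaction energies stay electronic and in the gas phase; two reaction energies within 1.0 kcal/mol of each other are too close to call; otherwise the more negative one is named as the lower. At B3LYP-D3(BJ)/def2-SVP the cyanomethyl member shows a reaction energy of -36.9 kcal/mol, the ethyl member one of -34.6 kcal/mol: a difference of 2.3 kcal/mol, and the cyanomethyl member lies lower. For the reaction energy at ωB97M-V/def2-TZVP the calculation returns -30.5 kcal/mol for the cyanomethyl member and -27.6 kcal/mol for the ethyl member, so that the cyanomethyl member lies 2.9 kcal/mol lower. On paper, the ethyl member's reaction forwards and the cyanomethyl member's backwards add up to an exchange, whose energy is the ethyl member's reaction energy less the cyanomethyl member's. From B3LYP-D3(BJ)/def2-SVP to ωB97M-V/def2-TZVP, +6.4 kcal/mol is the shift of the cyanomethyl member's reaction energy and +7.0 kcal/mol that of the ethyl member's; the difference reads +2.3 kcal/mol at B3LYP-D3(BJ)/def2-SVP and +2.9 kcal/mol at ωB97M-V/def2-TZVP and so changes by 0.6 kcal/mol. From 376 reactions of this class 480 pairs were formed and counted: one reaction energy shifts by 8.2 kcal/mol and a pair's difference by 0.8 kcal/mol (median sizes); in eight pairs out of ten the difference changes by 1.7 kcal/mol at most; a lower member can be named at B3LYP-D3(BJ)/def2-SVP in 374 pairs: at ωB97M-V/def2-TZVP the same member is lower in 318, the other in 3, and the call is too close in 53; that count includes this pair. Given a further pair from this class, the difference at B3LYP-D3(BJ)/def2-SVP is kept as the estimate at ωB97M-V/def2-TZVP, with 1.7 kcal/mol either way covering eight cases out of ten; the lower member stays the lower in 318 of 374 pairs that can be ranked; for a single reaction energy the median shift is 8.2 kcal/mol, two times the difference's 0.8 kcal/mol or more; whether either level is right in itself, these counts do not say. Held against that rule, this pair's difference changes by 0.6 kcal/mol, within the rule's 1.7 kcal/mol; the cyanomethyl member stays the lower member, at B3LYP-D3(BJ)/def2-SVP and at ωB97M-V/def2-TZVP.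

How often such an estimate holds was counted on some computed cases of the class; for further cases it may hold less often.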